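What bonds change in `C[Si](C)(C)[C@@H:3]1[C:5](=O)[CH:1]=[C:2]1c1ccccn1>>C[Si](C)(C)/[CH:3]=[C:2](\c1ccccn1)[CH:1]=[C:5]=O`, and what stands on each side of the arrow?

C5-C3 is the one bond that breaks, and every pair of atoms bonded in the product is already bonded in the reactant. As drawn, from left to right, this step is an electrocyclic ring opening of a cyclobutenone to a vinylketene.

Take the left side. The reactant is a four-membered carbon ring that bears a ketone and holds one double bond. In it, C5 is the carbonyl carbon, C1 and C2 are the two ends of the ring double bond, and C3 is the saturated ring carbon, bonded to C2 and to C5. Two substituents stand at the reacting atoms. C3 carries a trimethylsilyl group and one hydrogen, and it is a stereocentre as drawn. C2 carries a pyridine ring, joined through the ring carbon next to the nitrogen. C1 carries one hydrogen.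

Now take the right side. With C5-C3 broken, the four-membered ring is open, and C3 and C5 are the two ends of a carbon chain running C3, C2, C1, C5. Along that chain, C2-C3 rises to a double bond. C5-C1 rises to a double bond as well. C1-C2 drops to a single bond. The product is an open-chain molecule with a ketene at the C5 end. C3 is now an alkene carbon, and the drawing places the trimethylsilyl group and the pyridine ring on the same side of C2-C3.

The level is B3LYP-D3(BJ)/def2-SVP in the gas phase, for geometries and harmonic frequencies too; the two reaction energies told here are taken between the reactant and the product, each at its lowest located minimum, as the product side's energy less the reactant side's; the class is one in which one molecule becomes another. In electronic energy the reaction energy is 0.8 kcal/mol, with zero-point energy 0.0 kcal/mol: this step's correction comes to -0.8 kcal/mol. With the count of molecules unchanged no vibration is won from free motion or lost to it; each vibration holds zero-point energy even at absolute zero, and the correction comes from how stiff the vibrations are on either side. Over 14,077 computed steps of every class in which one molecule becomes another (up to 26 non-hydrogen atoms), the middle one of the corrections is 0.0 kcal/mol; four in five stay between -0.9 kcal/mol and +1.8 kcal/mol; so a step of no known class is estimated by its electronic reaction energy unchanged, with 1.8 kcal/mol as the margin. In this one class 919 steps are counted: median correction -1.0 kcal/mol, four fifths of them between -1.3 kcal/mol and -0.6 kcal/mol; the step told here stands inside that range. For a further step of the class: take 1.0 kcal/mol off its electronic reaction energy to obtain the one with zero-point energy; margin 0.4 kcal/mol, as far as that range reaches from the median; the margins told here describe the correction's spread, not the reaction energy's accuracy. This step by the coarser rule: 0.8 kcal/mol unchanged, against 0.0 kcal/mol from the calculation, a gap of 0.8 kcal/mol, inside that rule's margin of 1.8 kcal/mol. By the class's median, 0.8 kcal/mol less 1.0 kcal/mol, the estimate for this step is -0.2 kcal/mol: a gap of 0.2 kcal/mol to the computed 0.0 kcal/mol, inside the class's margin of 0.4 kcal/mol; the nearer estimate is the class's.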